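Start with the ring of five atoms in which the bonds change, and keep it in view as you read the reaction: `CC(=O)[N-:1]/[N+:8](C)=[N:2]/C(F)F.N#CC[C:6]#[CH:9]>>CC(=O)[N:1]1[N:8](C)[N:2](C(F)F)[CH:9]=[C:6]1CC#N`. Walk round the ring on the right-hand side with me: N1, N8, N2, C9, C6, and back to N1. Three of these atoms sit in one chain on the left. N1 carries the acetyl group and a formal negative charge. N8 carries a methyl group and a formal positive charge, and it is double-bonded to N2, which carries the difluoromethyl group. The other two, C6 and C9, are the ends of the triple bond in the second reactant: C9 bears a hydrogen, and C6 bears the cyanomethyl group.

The step drawn here, read from left to right, is a 1,3-dipolar cycloaddition of an azimine to an alkyne.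

Now read across the arrow. Two bonds form, N2-C9 and N1-C6. On the right, N2-N8 is drawn as a single bond, C9-C6 as a double bond, and the formal charges on N1 and N8 are gone. So you have a ring closing at two places, and the path is what you follow next.

For all that comes, unless the sentence names something else, read every energy as electronic energy at B3LYP-D3(BJ)/def2-SVP in the gas phase and every barrier as measured from the complex of the two partners. As for the bonds, the charges are IAO charges and the bond orders are of Wiberg's kind, in the IAO basis.

Where does the transition state lie? The transition state lies at 41% of the stretch of the path in which the bonds change. Look at the pairs N2 and C9, N1 and C6: at 41% of the stretch of the path in which the bonds change, the electronic energy at B3LYP-D3(BJ)/def2-SVP in the gas phase is 17.0 kcal/mol above the complex of the two partners, with N2-C9 at 2.15 Å (bond order 0.33), N1-C6 at 2.18 Å (0.30). How high is the climb to the saddle point? The calculation gives a barrier of 17.0 kcal/mol at B3LYP-D3(BJ)/def2-SVP in the gas phase, in electronic energy, above the complex of the two partners. Beside it stands a barrier of 19.9 kcal/mol at ωB97M-V/def2-TZVP//B3LYP-D3(BJ)/def2-SVP in the gas phase, in electronic energy, above the complex of the two partners.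

Which of the two new bonds has come further at the transition state? N2-C9 and N1-C6 are about equally far along at the transition state. And how far have the bond changes come there, taken over the whole set? Judged by how far the bond changes have come at the transition state, 30% on average (under 40% early, over 60% late), the transition state is early; the per cent of the stretch says where it lies on the way, which is another measure.

Do N2-C9 and N1-C6 change together, or one after the other? Along the path N2-C9 and N1-C6 change together. At what point is each of them half changed? N2-C9 is half changed at 54% of the stretch of the path in which the bonds change, and N1-C6 is half changed at 57% of that stretch. The path runs in one stage.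

Now take N2-C9 and N1-C6 again, on the other side of the saddle point: at 96% of the stretch of the path in which the bonds change, the electronic energy at B3LYP-D3(BJ)/def2-SVP in the gas phase is 30.9 kcal/mol below the complex of the two partners, with N2-C9 at 1.55 Å (bond order 0.98), N1-C6 at 1.53 Å (0.92). At 96% of that stretch the path is not yet at its end: the energy there lies 26.5 kcal/mol above the minimum at the product end of the path. Over the step as a whole, the calculation finds a -57.4 kcal/mol reaction energy at B3LYP-D3(BJ)/def2-SVP in the gas phase, in electronic energy, between the minima at the two ends of the path.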